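The forecaster had the two drawn structures, the list of bonds that change, and the method to be used. It had no energy, no length and no bond order from the calculation. The reaction is `[CH2:2]=[O+:3][O-:8].CC(=O)/[CH:1]=[CH:9]/N(C)C>>CC(=O)[C@@H:1]1[CH2:2][O:3][O:8][C@H:9]1N(C)C`. On the drawing, C2-C1 forms and O8-C9 forms, so a five-membered ring closes that holds two neighbouring oxygen atoms. As to the two molecules, partner A is `[CH2:2]=[O+:3][O-:8]`, which bears C2, O3 and O8, and partner B is `CC(=O)/[CH:1]=[CH:9]/N(C)C`, which bears C1 and C9. In partner B the dimethylamino group stands on C9 and the acetyl group on C1.

The forecaster reasoned that the amino group would push electron density through the double bond toward the acetyl group. To the forecaster, C1 should then be the carbon that seeks a positive centre, and C9 should be the one that accepts an oxygen. It reasoned that the carbon end of the three-atom partner would pair with C1 and that the outer oxygen would pair with C9. The forecaster argued that this pairing of opposite polarities would keep the barrier low. It expected the electronic cost to be very small, and it thought that the free-energy cost from the complex would come from lost freedom of motion and a tighter approach. The forecaster concluded that the carbon-carbon contact should be partly made at the saddle point, while the oxygen-carbon contact should still be much longer. From the low barrier and the scant bonding at oxygen, the forecaster inferred that the transition state would lie early on the path.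

Now to the optimised saddle point, which is exo, has the acetyl carbonyl group s-cis to the reacting double bond beside it, and carries a single imaginary frequency of 161i cm-1. The carbon-carbon contact comes out as a C2-C1 distance of 2.35 Å at the transition state. The forecast of 2.05 Å for C2-C1 came out 0.30 Å too short. For reference, the finished ring has a C2-C1 distance of 1.55 Å at the product end of the path. The other new contact is found with an O8-C9 distance of 2.65 Å at the transition state. On that oxygen-carbon separation, the forecast of 2.65 Å for O8-C9 came out exactly right, which counts as a hit. In the ring this contact ends as an O8-C9 distance of 1.45 Å at the product end of the path.

How far has the bonding come at these distances? A word on definitions is needed here: charges are IAO charges and bond orders are Wiberg bond orders in the IAO basis, at B3LYP-D3(BJ)/def2-SVP. In the calculation, C2-C1 stands at 24% of its change in bond order at the transition state, and O8-C9 stands at 10% of its change in bond order. On average the two forming bonds stand at 17% of their change in bond order. The other two bonds that change show a C2-O3 bond order of 1.44 and a C1-C9 bond order of 1.39. As to where the saddle point sits along the path, the blind forecast that the transition state would be early holds: this is an early transition state.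

Some charge has moved between the two molecules by this point: partner B has given up 0.18 e of charge at the transition state. The frontier orbitals of the separate molecules can be set beside that, where the gap from the HOMO of partner B to the LUMO of partner A at B3LYP-D3(BJ)/def2-SVP, 3.1 eV, is smaller than the gap from the HOMO of partner A to the LUMO of partner B at B3LYP-D3(BJ)/def2-SVP, 6.2 eV.

What remains is the height of the climb. The convention for the energies: barriers are counted from the complex of the two partners; unless something else is named they are given in free energy (low modes after Grimme, 1 M), in the gas phase, at ωB97M-V/def2-TZVP//B3LYP-D3(BJ)/def2-SVP. Bending the two molecules into shape has a price, and the electronic distortion energy of partner A at B3LYP-D3(BJ)/def2-SVP in the gas phase, 4.4 kcal/mol, and that of partner B, 3.5 kcal/mol, are about the same. Against that stands an electronic interaction energy of -20.4 kcal/mol between the two distorted partners at the transition state at B3LYP-D3(BJ)/def2-SVP in the gas phase. Ring closure is computed to come with a -45.3 kcal/mol reaction energy in free energy (low modes after Grimme, 1 M) between the minima at the two ends of the path at ωB97M-V/def2-TZVP//B3LYP-D3(BJ)/def2-SVP in the gas phase. The climb itself comes out as a 3.7 kcal/mol barrier in free energy (low modes after Grimme, 1 M) above the complex of the two partners at ωB97M-V/def2-TZVP//B3LYP-D3(BJ)/def2-SVP in the gas phase. Regarding this height, the blind forecast of 9.0 kcal/mol for the barrier in free energy (low modes after Grimme, 1 M) above the complex of the two partners at ωB97M-V/def2-TZVP//B3LYP-D3(BJ)/def2-SVP in the gas phase came out 5.3 kcal/mol too high.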